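`Fc1cccc([C:2]2=[CH:9][CH:6]=[CH:1][C@H:3]2[SiH3:7])c1`

I start with the ring. It has five carbon atoms. A silyl group sits on C3, and C3 also carries one hydrogen. C3 is the saturated carbon of the ring. Its two ring neighbours are C2 and C1. C2 bears the fluorophenyl group, and the fluorine stands meta on that aryl ring. C1 bears one hydrogen. C6 and C9 complete the ring, each with one hydrogen. The reactant has its double bonds at C9-C2 and C1-C6.

Now the whole step as drawn: `Fc1cccc([C:2]2=[CH:9][CH:6]=[CH:1][C@H:3]2[SiH3:7])c1>>Fc1cccc([C:2]2=[CH:3][C@H:1]([SiH3:7])[CH:6]=[CH:9]2)c1`. On the right the silyl group sits on C1. C1 is now the saturated carbon, and the double bonds stand at C3-C2 and C6-C9. The fluorophenyl group has stayed on C2. The step drawn here, read from left to right, is a [1,5]-sigmatropic shift of a silyl group around a cyclopentadiene ring.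

I write down the changes one by one. Si7-C1 forms. Si7-C3 breaks. C3-C2 rises to a double bond. C6-C9 rises to a double bond. C1-C6 drops to a single bond. C9-C2 drops to a single bond. One bond to silicon is made and one is lost, and four ring bonds trade their orders. C1 and C3 are directly bonded on both sides, so silicon moves to the neighbouring carbon. That much is fixed by the drawing.

What should happen then? From the structures alone one would expect silicon to pass over the edge of the ring. The forecaster pictured silicon bridging C3 and C1 in a three-centre arrangement. It reasoned that the diffuse valence orbitals of silicon would overlap well with both carbons at once. It reasoned that this overlap would stabilise the bridge and hold the barrier down. The forecaster guessed a figure for that barrier from this picture. The forecaster expected the bridge to look symmetric. It expected the bond to C1 to form as the bond to C3 broke, with neither clearly in front. It expected the transition state to lie midway between the two ends. It expected one concerted stage with a single saddle point.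

I will hold those thoughts and walk the path from the reactant end. I fix my terms for that. The level is B3LYP-D3(BJ)/def2-SVP in the gas phase and the energies are given in electronic energy, unless something else is named; a barrier is counted from the minimum at the reactant end of the path. Bond orders are Wiberg bond orders in the IAO basis.

Two distances are all I watch: silicon to C1 and silicon to C3. I take a point at the very beginning of the stretch in which they change. 3% into the stretch of the path in which the bonds change, the electronic energy at B3LYP-D3(BJ)/def2-SVP in the gas phase stands at 3.8 kcal/mol above the minimum at the reactant end of the path; Si7-C1 is 2.53 Å long (bond order 0.08), Si7-C3 is 1.95 Å long (0.77).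

Next I go to the top of the climb. Where does the transition state lie? The transition state comes at 44% of the stretch of the path in which the bonds change. The blind forecast that the transition state would be central holds: judged by how far the bond changes have come, the transition state is central. At that saddle point I read Si7-C1 and Si7-C3 again. 44% into the stretch of the path in which the bonds change, the electronic energy at B3LYP-D3(BJ)/def2-SVP in the gas phase stands at 14.6 kcal/mol above the minimum at the reactant end of the path; Si7-C1 is 2.14 Å long (bond order 0.45), Si7-C3 is 2.16 Å long (0.42). The point at 44% of that stretch is not the path's end: its energy stands 12.9 kcal/mol above the minimum at the product end of the path. Then comes a reaction energy of 1.7 kcal/mol in electronic energy between the minima at the two ends of the path at B3LYP-D3(BJ)/def2-SVP in the gas phase.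

What does the climb cost from the reactant end? For the height of that saddle point, the calculation gives a barrier in electronic energy above the minimum at the reactant end of the path at B3LYP-D3(BJ)/def2-SVP in the gas phase that comes to 14.6 kcal/mol. Beside it stands a barrier in electronic energy above the minimum at the reactant end of the path at ωB97M-V/def2-TZVP//B3LYP-D3(BJ)/def2-SVP in the gas phase that comes to 12.5 kcal/mol. On the height, the blind forecast of 14.0 kcal/mol for the barrier in electronic energy above the minimum at the reactant end of the path at B3LYP-D3(BJ)/def2-SVP in the gas phase was 0.6 kcal/mol too low, which counts as a hit.

I take each bond to silicon on its own now. Si7-C1 reaches half of its change at 43% of the stretch of the path in which the bonds change, and Si7-C3 reaches half of its change at 44% of that stretch. Now the sequence. The blind forecast that the two bonds would change together along the path is left without a verdict here. Last, how many stages does the path have? The forecast that the path would run in one stage holds: the path has a single stage.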